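`CCO[C:2]([N:6](C)[CH2:8][CH:7]=[CH2:5])=[CH2:3]`

Two sigma bonds carry this rearrangement: C3-C5 forms and N6-C8 breaks. The whole change is written as `CCO[C:2]([N:6](C)[CH2:8][CH:7]=[CH2:5])=[CH2:3]>>CCO/[C:2](=[N:6]\C)[CH2:3][CH2:5][CH:7]=[CH2:8]`. In the reactant `CCO[C:2]([N:6](C)[CH2:8][CH:7]=[CH2:5])=[CH2:3]`, the nitrogen N6 bears a methyl group, an allyl group and a vinyl carbon, C2, which also holds the ethoxy group. The allyl group runs from N6 through the methylene C8 and the methine C7 to the terminal methylene C5. On the other side of N6, C2 is doubly bonded to the terminal methylene C3. Counting from C3 through C2, N6, C8 and C7 to C5 gives a chain of six atoms with a double bond at each end. In the product `CCO/[C:2](=[N:6]\C)[CH2:3][CH2:5][CH:7]=[CH2:8]`, the two ends of this chain are joined and its middle is cut. The four remaining bonds of the chain adjust as drawn. C2-N6 rises to a double bond. C8-C7 rises to a double bond. C3-C2 drops to a single bond. C7-C5 drops to a single bond. The ethoxy group on C2 and the methyl group on N6 keep their places throughout, and the product has a new terminal alkene at C7 and C8. At the transition state the reacting atoms form a ring of six atoms, in the chair shape.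

The drawn structures leave several things open. How high is the barrier? Where on the path does the transition state lie? How long are C3-C5 and N6-C8 there, and what bond orders do they have? Does the path have one stage of bond change or several?

Two conventions are needed to follow the path. For all energies, barriers are counted from the minimum at the reactant end of the path; unless something else is named they are given in electronic energy, in the gas phase, at B3LYP-D3(BJ)/def2-SVP. For the state of each bond, the bond orders are of Wiberg's kind, in the IAO basis.

The place to look on the way from the reactant end is the top of the energy profile, where the distance across the open end of the chain and the distance from nitrogen to its allylic carbon can be set side by side. In the calculation, at 44% of the stretch of the path in which the bonds change the electronic energy at B3LYP-D3(BJ)/def2-SVP in the gas phase is 32.9 kcal/mol above the minimum at the reactant end of the path, with C3-C5 at 2.16 Å (bond order 0.41), N6-C8 at 1.91 Å (0.52). This point is the saddle point itself: the transition state lies at 44% of the stretch of the path in which the bonds change. As to the position of that saddle point, judged by how far the bond changes have come, the transition state is central. On the relative progress of the two sigma bonds, at the transition state, N6-C8 and C3-C5 are about equally far along. Each bond also has a midpoint of its own on the path: C3-C5 is half changed at 50% of the stretch of the path in which the bonds change, and N6-C8 is half changed at 47% of that stretch. As for the course of the whole event, along the path the bonds change in one stage.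

The height of the saddle point is available at two levels of theory. The level of the geometry gives a barrier in electronic energy above the minimum at the reactant end of the path at B3LYP-D3(BJ)/def2-SVP in the gas phase that comes to 32.9 kcal/mol. A single-point energy on the same geometry yields a barrier in electronic energy above the minimum at the reactant end of the path at ωB97M-V/def2-TZVP//B3LYP-D3(BJ)/def2-SVP in the gas phase that comes to 36.8 kcal/mol.

What remains is the product end of the stretch, where the question is what length the new carbon-carbon contact has reached and what is left between the nitrogen and its former allylic carbon. There, at 99% of the stretch of the path in which the bonds change the electronic energy at B3LYP-D3(BJ)/def2-SVP in the gas phase is 5.5 kcal/mol above the minimum at the reactant end of the path, with C3-C5 at 1.60 Å (bond order 0.94), N6-C8 at 2.41 Å (0.06).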